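`C/[N+:6]([O-:1])=[CH:3]/c1ccccc1Cl.C/[CH:7]=[CH:8]/C=O`

Two new bonds have to be made here, C3-C7 and O1-C8, and the drawing shows nothing breaking outright. C3-N6 drops to a single bond. C7-C8 drops to a single bond as well. Let us write the whole change on the board, with every reacting atom labelled: `C/[N+:6]([O-:1])=[CH:3]/c1ccccc1Cl.C/[CH:7]=[CH:8]/C=O>>C[N:6]1[O:1][C@@H:8](C=O)[C@H:7](C)[C@@H:3]1c1ccccc1Cl`

As drawn, from left to right, this step is a 1,3-dipolar cycloaddition of a nitrone to an alkene.

We take the partners one at a time. In `C/[N+:6]([O-:1])=[CH:3]/c1ccccc1Cl`, N6 bears the formal positive charge and carries a methyl group, O1 and a double bond to C3, while O1 bears the formal negative charge. C3 holds the chlorinated benzene ring and one hydrogen. In `C/[CH:7]=[CH:8]/C=O`, C7 and C8 share the double bond, with a methyl group on C7 and a formyl group on C8. Now we look across the arrow to `C[N:6]1[O:1][C@@H:8](C=O)[C@H:7](C)[C@@H:3]1c1ccccc1Cl`. There O1, N6, C3, C7 and C8 make up a ring of five atoms. C3 keeps its benzene ring, C7 keeps its methyl group and C8 keeps its formyl group. The transition state we are following is endo, with the formyl group s-cis to the C7-C8 double bond.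

Let us fix our terms at this point. For the energies, the setting, unless another is named: electronic energy, B3LYP-D3(BJ)/def2-SVP, the gas phase, with a barrier measured from the complex of the two partners. For the bonds, the bond orders are of Wiberg's kind, in the IAO basis.

Now we walk along the path from the reactant end, with our eyes on the pairs C3 and C7, O1 and C8. 2% into the stretch of the path in which the bonds change, the electronic energy at B3LYP-D3(BJ)/def2-SVP in the gas phase stands at 7.3 kcal/mol above the complex of the two partners; C3-C7 is 2.67 Å long (bond order 0.07), O1-C8 is 2.56 Å long (0.05).

Where does the transition state lie? 49% of the stretch of the path in which the bonds change lies before the transition state.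

And how far have the bond changes come there? Judged by how far the bond changes have come at the transition state, 43% on average (under 40% early, over 60% late), the transition state is central; the per cent of the stretch says where it lies on the way, which is another measure.

How high is this saddle point? We get a barrier of 20.0 kcal/mol at B3LYP-D3(BJ)/def2-SVP in the gas phase, in electronic energy, above the complex of the two partners. Right beside it we write a barrier of 22.6 kcal/mol at ωB97M-V/def2-TZVP//B3LYP-D3(BJ)/def2-SVP in the gas phase, in electronic energy, above the complex of the two partners.

Do C3-C7 and O1-C8 change together, or one after the other? Along the path O1-C8 lags behind C3-C7.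

How far along the path does each of the two reach its midpoint? C3-C7 has made half of its change by 47% of the stretch of the path in which the bonds change, and O1-C8 has made half of its change by 65% of that stretch.

The path has a single stage.

We go on along the path and return to the atoms C3 and O1, each with its new partner. 76% into the stretch of the path in which the bonds change, the electronic energy at B3LYP-D3(BJ)/def2-SVP in the gas phase stands at 11.9 kcal/mol above the complex of the two partners; C3-C7 is 1.65 Å long (bond order 0.85), O1-C8 is 1.90 Å long (0.59).

From the point at 76% of that stretch the energy has 19.3 kcal/mol yet to fall to the minimum at the product end of the path.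

Overall the step has a -7.4 kcal/mol reaction energy at B3LYP-D3(BJ)/def2-SVP in the gas phase, in electronic energy, between the minima at the two ends of the path. This step's reaction energy is better taken from ωB97M-V/def2-TZVP, which on the same geometries gives -17.7 kcal/mol.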